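Notes to self on what "the barrier" means for this ring closure. Start from the drawing: `CC(C)/[CH:7]=[CH:2]/COC/[CH:4]=[CH:6]/[CH:9]=[CH2:5]`. An isopropyl group sits on C7, one end of the isolated alkene C7-C2. C2 carries a methylene that leads through the ether oxygen and a second methylene to C4. C4 opens the diene, which runs through C6 and C9 and stops at C5, an unsubstituted methylene end. Both reacting parts hang on one chain, so there is a single reactant molecule.

The product is `CC(C)[C@@H:7]1[CH2:5][CH:9]=[CH:6][C@H:4]2COC[C@H:2]21`. C5-C7 forms and C4-C2 forms. C9-C6 rises to a double bond. C5-C9 drops to a single bond, C6-C4 drops to a single bond, and C7-C2 drops to a single bond. The drawn product has two fused rings: a new six-membered carbocycle and a five-membered ring that holds the oxygen, sharing the C4-C2 edge. The transition state has the cis shape.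

Questions to carry along. How high is the saddle point? From which minimum is the height counted? What does the height come to when the same geometries are re-evaluated with other functionals?

Convention for everything below: the level is ωB97M-V/def2-TZVP//B3LYP-D3(BJ)/def2-SVP in the gas phase and the energies are given in electronic energy, unless something else is named; a barrier is counted from the reactant at its lowest located minimum.

With that convention, the calculation finds a barrier in electronic energy above the reactant at its lowest located minimum at ωB97M-V/def2-TZVP//B3LYP-D3(BJ)/def2-SVP in the gas phase that comes to 28.7 kcal/mol.

Now the starting point of the count. Walking back along the path from the saddle point ends in a minimum of its own, and counting from it yields a barrier in electronic energy above the minimum at the reactant end of the path at ωB97M-V/def2-TZVP//B3LYP-D3(BJ)/def2-SVP in the gas phase that comes to 25.3 kcal/mol.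

Now the level of theory, geometries kept fixed. Side by side, the barrier in electronic energy above the reactant at its lowest located minimum in the gas phase, always with the saddle point and the minima on both sides as optimised at B3LYP-D3(BJ)/def2-SVP, comes to 24.1 kcal/mol at B3LYP-D3(BJ)/def2-SVP, 25.5 kcal/mol at M06-2X/6-31G(d), 28.7 kcal/mol at ωB97X-D/6-311+G(d,p), 27.5 kcal/mol at ωB97X-D/def2-SVP and 28.7 kcal/mol at ωB97M-V/def2-TZVP.

As shifts against the geometry's own level, one at a time: set against B3LYP-D3(BJ)/def2-SVP, M06-2X/6-31G(d)//B3LYP-D3(BJ)/def2-SVP raises the barrier, counted from the reactant at its lowest located minimum, by 1.4 kcal/mol, both in electronic energy in the gas phase. Next, set against B3LYP-D3(BJ)/def2-SVP, ωB97X-D/def2-SVP//B3LYP-D3(BJ)/def2-SVP raises the barrier, counted from the reactant at its lowest located minimum, by 3.4 kcal/mol, both in electronic energy in the gas phase. And with the other basis, set against B3LYP-D3(BJ)/def2-SVP, ωB97X-D/6-311+G(d,p)//B3LYP-D3(BJ)/def2-SVP raises the barrier, counted from the reactant at its lowest located minimum, by 4.6 kcal/mol, both in electronic energy in the gas phase.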